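`COC(=O)[CH:4]=[N+:9]=[N-:8].FC(F)(F)[C:3]#[N:7]`

The bonds C4-C3 and N8-N7 have to be made, and no link between two atoms has to be broken outright, in `COC(=O)[CH:4]=[N+:9]=[N-:8].FC(F)(F)[C:3]#[N:7]>>COC(=O)[C@@H:4]1[N:9]=[N:8][N:7]=[C:3]1C(F)(F)F`. The step drawn here, read from left to right, is a 1,3-dipolar cycloaddition of a diazo compound to a nitrile. One reactant is methyl diazoacetate, in which C4 carries one hydrogen and the methyl ester group and is doubly bonded to N9; N9 bears the formal positive charge and is doubly bonded to the terminal N8, which bears the formal negative charge. The other reactant is trifluoroacetonitrile, in which C3 carries the trifluoromethyl group and is triply bonded to the terminal N7. The product is a triazole with a ring of five atoms, in the sequence C4, N9, N8, N7, C3. C4-C3 joins the carbon ends of the two reactants, and N8-N7 joins their nitrogen ends. C4-N9 drops to a single bond, and C3-N7, triple in the nitrile, is a double bond in the ring. The formal charges on N9 and N8 are absent from the product. C4 now has four different partners, namely hydrogen, the ester carbon, N9 and C3, and is drawn as a stereocentre of one configuration. C3 is bonded to C4, N7 and the carbon of the trifluoromethyl group. The energies are electronic, in the gas phase; both levels are run on one set of geometries, from B3LYP-D3(BJ)/def2-SVP; each reaction energy is taken between the separate, relaxed molecules of the two sides. For this step the calculation gives a reaction energy of -8.6 kcal/mol at B3LYP-D3(BJ)/def2-SVP and of -3.5 kcal/mol at B3LYP-D3(BJ)/def2-TZVP; the shift is +5.1 kcal/mol. For this class (63 counted steps), the median shift is +4.6 kcal/mol and eight of ten fall between +3.6 kcal/mol and +6.5 kcal/mol; among those counted, this step lies inside that span. For a further step of this class, the estimate of the reaction energy at B3LYP-D3(BJ)/def2-TZVP is the value at B3LYP-D3(BJ)/def2-SVP plus 4.6 kcal/mol, allowing 1.9 kcal/mol (how far the span above reaches from its median); it is the shift's spread that the margin measures: how near either level comes to the true value is another matter. Worked on this step, -8.6 kcal/mol plus 4.6 kcal/mol makes -4.0 kcal/mol; the calculation at B3LYP-D3(BJ)/def2-TZVP has -3.5 kcal/mol, a gap of 0.5 kcal/mol, inside the margin. With the geometries unchanged, a better level, ωB97M-V/def2-TZVP, gives this step a reaction energy of -11.4 kcal/mol.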